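In `CO[c:1]1[cH:10][cH:3][cH:4]c(=O)[o:7]1.CO[C:6]#[C:9]C>>CO[C@@:1]12[CH:10]=[CH:3][C@@H:4](C(=O)[O:7]1)[C:6](OC)=[C:9]2C` the bonds to be made are C4-C6 and C1-C9, and no bond breaks outright: every other change is one of bond order.

As drawn, from left to right, this step is a Diels-Alder reaction of a 2-pyrone with an alkyne.

What does the ring offer? The pyrone `CO[c:1]1[cH:10][cH:3][cH:4]c(=O)[o:7]1` is a six-membered ring of five carbons and one oxygen, O7. In ring order from O7 stand C1, C10, C3, C4 and an unlabelled carbonyl carbon, which closes back to O7. Written with localised bonds, the ring has double bonds at C10-C1 and C4-C3, joined by the single bond C3-C10. C1 bears a methoxy group and O7, and carries no hydrogen. C10, C3 and C4 each bear one hydrogen, and C4 is bonded to the carbonyl carbon.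

What does the alkyne bring? In `CO[C:6]#[C:9]C` a triple bond joins C6 and C9. C6 bears a methoxy group and C9 a methyl group, and neither carries a hydrogen.

Which end meets which? C6, the alkyne carbon with the methoxy group, bonds to C4, the ring carbon next to the carbonyl carbon. C9, the alkyne carbon with the methyl group, bonds to C1, the ring carbon that holds both O7 and a methoxy group.

What becomes of the multiple bonds? C10-C1 drops to a single bond, and C4-C3 drops to a single bond. C3-C10 rises to a double bond. C6-C9 passes from a triple bond to a double bond.

What is new in the product `CO[C:6]1=[C:9](C)[C@:1]2(OC)[CH:10]=[CH:3][C@H:4]1C(=O)[O:7]2`? C1 and C4 are now bridgeheads with four single bonds each, linked by three bridges of two atoms: C10 and C3, O7 and the carbonyl carbon, C9 and C6.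

In this class two molecules meet at the saddle point; level, geometries and harmonic frequencies: B3LYP-D3(BJ)/def2-SVP, gas phase; both barriers count from the separated molecules. Added here is the change in zero-point energy, the energy that a molecule's vibrations keep even at absolute zero. 20.1 kcal/mol in electronic energy, 20.9 kcal/mol with zero-point energy: a correction of +0.8 kcal/mol. Four in five of 157 counted reactions of the class show a correction from +0.5 kcal/mol to +1.0 kcal/mol, median +0.7 kcal/mol. Adding 0.7 kcal/mol to the electronic barrier of each of these reactions gave the one with zero-point energy to within 0.3 kcal/mol in at least four cases in five: the margin to keep. This reaction's own sum, 20.8 kcal/mol, misses the computed 20.9 kcal/mol by 0.1 kcal/mol: inside the margin.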